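What happens to the bonds in `[CH:9]#[N+:2][S-:8].O=C(c1ccco1)[CH:7]=[CH2:4]>>O=C(c1ccco1)[C@H:7]1[S:8][N:2]=[CH:9][CH2:4]1`, and how high is the barrier of that step?

C9-C4 and S8-C7 have to form, and C9-N2 and C4-C7 have to drop in order. As drawn, from left to right, this step is a 1,3-dipolar cycloaddition of a nitrile sulfide to an alkene. Take the two molecules in turn, and keep the labels in view. The nitrile sulfide `[CH:9]#[N+:2][S-:8]` is a chain of three heavy atoms. C9 carries one hydrogen and a triple bond to N2. N2 carries the formal positive charge and a single bond to S8. S8 carries the formal negative charge and stands at the end of the chain. The alkene `[CH2:4]=[CH:7]C(=O)c1ccco1` has its double bond between C7 and C4. C4 is a methylene end with two hydrogens. C7 carries one hydrogen and the carbonyl carbon of a ketone, and that carbonyl carbon is joined on its other side to a furan ring, at the ring carbon next to the ring oxygen. No bond of the carbonyl group or the furan ring changes in this step. The two ends of the chain pair with the two ends of the alkene: C9 with C4, S8 with C7. C4-C7 drops to a single bond. C9-N2 drops to a double bond. The product `O=C(c1ccco1)[C@@H:7]1[CH2:4][CH:9]=[N:2][S:8]1` holds a new five-membered ring of C7, S8, N2, C9 and C4, and it carries no formal charges. C7 now bears sulfur, C4, the ketone group and one hydrogen, and it is a stereocentre, drawn in one configuration.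

Geometries from B3LYP-D3(BJ)/def2-SVP; on them electronic energies in the gas phase, barriers from the complex of the two partners. Counted from the separated molecules this step's barrier at B3LYP-D3(BJ)/def2-SVP is negative, -0.9 kcal/mol: the two first bind to a complex 7.5 kcal/mol below them, and the saddle point still lies below where they started; so the barriers here count from that complex. The depth of the complex is no sharp number here: in a double-zeta basis close partners borrow each other's basis functions, and that lowers both the complex and the transition state by a few kcal/mol against the separated molecules. The barrier of this step: 6.6 kcal/mol at B3LYP-D3(BJ)/def2-SVP; 9.9 kcal/mol at ωB97M-V/def2-TZVP; the move, +3.3 kcal/mol. The 667 steps of its class computed alike show +2.8 kcal/mol in the median for that change, eight of ten between +1.7 kcal/mol and +4.0 kcal/mol: this step lies inside that span. For a next step of this class computed alike: add the class's median to the barrier at B3LYP-D3(BJ)/def2-SVP and allow for 1.2 kcal/mol: in eight of ten or more of these steps the sum lay that near the barrier at ωB97M-V/def2-TZVP. For this step the sum is 9.4 kcal/mol and the barrier at ωB97M-V/def2-TZVP 9.9 kcal/mol: 0.5 kcal/mol apart, within the allowance; without the median added the miss is 3.3 kcal/mol; this step is itself among the 667 steps counted.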